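What is the first thought on seeing `C/[CH:9]=[CH:6]/[CH2:3][O:4]/[CH:8]=[CH:5]/c1cc(F)cc(F)c1>>C[C@@H:9]([CH:6]=[CH2:3])[C@@H:5](c1cc(F)cc(F)c1)[CH:8]=[O:4]`?

The forecaster thought of one concerted step across a six-atom array. It pictured O4 parting from C3 as C5 and C9 joined, with O4 ending up as a carbonyl oxygen on C8.

As drawn, from left to right, this step is a Claisen-type [3,3]-sigmatropic rearrangement of an allyl vinyl or allyl aryl ether, sulfide or amine.

Which atoms take part? C5 bears the difluorophenyl ring, C9 bears the methyl group, and the chain C6, C3, O4, C8 links them. C5-C9 forms and O4-C3 breaks. C5-C8 and C6-C9 each drop to a single bond, and C8-O4 and C3-C6 each rise to a double bond.

How long should the two changing bonds be at the saddle point? Both ends of the forming bond carry a group. The forecaster reasoned that the two groups would keep that bond a bit long. It also reasoned that the aryl ring would stabilise partial radical or charge character at C5, and that both changing bonds would then be long.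

How high should the barrier be? The forecaster reasoned that conjugation of the aryl ring with the C5-C8 double bond would stabilise the reactant somewhat. It concluded that this would keep the barrier from dropping.

And which look should the saddle point have? The forecaster expected a central transition state for a concerted step running roughly thermoneutral to exothermic.

Now to the optimised saddle point, where the reacting atoms form a ring of six atoms in a chair. What of the new bond? The path ends with a C5-C9 distance of 1.55 Å at the product end of the path, and the saddle point has a C5-C9 distance of 2.44 Å at the transition state. The forecast of 2.35 Å for C5-C9 proved 0.09 Å too short, which counts as a hit.

What of the ether bond? The path starts from an O4-C3 distance of 1.43 Å at the reactant end of the path and reaches an O4-C3 distance of 2.03 Å at the transition state. The forecast of 1.97 Å for O4-C3 proved 0.06 Å too short, which counts as a hit.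

How high is the climb to this structure? Here the level is B3LYP-D3(BJ)/def2-SVP in the gas phase, energies are told in electronic energy and a barrier is measured from the minimum at the reactant end of the path, save where something else is named. The step as a whole comes to a reaction energy of -9.5 kcal/mol in electronic energy between the minima at the two ends of the path at B3LYP-D3(BJ)/def2-SVP in the gas phase. For the climb, the calculation gives a barrier that comes to 31.1 kcal/mol in electronic energy above the minimum at the reactant end of the path at M06-2X/def2-TZVP//B3LYP-D3(BJ)/def2-SVP in the gas phase. Next comes a barrier that comes to 28.2 kcal/mol in electronic energy above the minimum at the reactant end of the path at ωB97X-D/6-311+G(d,p)//B3LYP-D3(BJ)/def2-SVP in the gas phase. Then there is a barrier that comes to 22.6 kcal/mol in electronic energy above the minimum at the reactant end of the path at B3LYP-D3(BJ)/6-31G(d)//B3LYP-D3(BJ)/def2-SVP in the gas phase. Closing the series stands a barrier that comes to 24.1 kcal/mol in electronic energy above the minimum at the reactant end of the path at B3LYP-D3(BJ)/def2-SVP in the gas phase. The blind forecast of 25.5 kcal/mol for the barrier in electronic energy above the minimum at the reactant end of the path at B3LYP-D3(BJ)/def2-SVP in the gas phase proved 1.4 kcal/mol too high, which counts as a hit.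

How far have the bonds come at the saddle point? Charges are IAO charges and bond orders are Wiberg bond orders in the IAO basis. The optimised structure carries a C5-C9 bond order of 0.26 at the transition state and an O4-C3 bond order of 0.34. C5-C9 has covered 27% of the way to its product bond order, and O4-C3 has covered 63% of the way to its product bond order. O4-C3 is further along than C5-C9 at the transition state. The two forming and breaking bonds have made 45% of their change in bond order on average at the transition state, and the same point has a synchronicity of 0.60 at the transition state. Along the path the bonds change in one stage. The blind forecast that the transition state would be central holds: this is a central transition state.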